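How high is the barrier for this step, `N1(CCc2cc(F)c(cc2C1=O)N1CCNCC1)CC(N[C@H](C#C)C[C@@]([NH+:10]1CCCC1)([O-:7])OCC(F)(F)F)=O.[c:8]1(cccc[nH:2]1)=[O:1]>>FC(F)(F)CO[C@]([OH:7])(C[C@H](NC(CN1CCc2c(cc(c(c2)F)N2CCNCC2)C1=O)=O)C#C)[N:10]1CCCC1.[n:2]1cccc[c:8]1[OH:1]`, and where do H2 and H10 stand at the transition state?

The forecaster thought at once that a charge-separated adduct in the gas phase should be very unstable beside its neutral form. It reasoned that the alkoxide oxygen O7 should be a strong base. It judged that H10 should be unusually acidic, with N10 on a carbon bearing two oxygens. The forecaster concluded that both contacts to the pyridone should be short and strong. It reasoned that neutralising the charges should release much more energy than the tautomer change would cost, so the transition state should come early. The forecaster expected the electronic cost to lie mainly in slight compression of the ring and reorganisation of the pyridone. It reasoned that zero-point loss in the two stretching modes should bring the free energy barrier down further. It thought that the ordered ring should add little to that barrier.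

For the geometry, the forecaster expected the alkoxide to pull H2 first. It reasoned that N2 should be a weakly basic site once charge developed on the ring. H2 would then lie slightly nearer O7 than a symmetric position would put it. The forecaster expected H10 to stretch from N10 only moderately as O1 began to pull on it. Both lengths should lie beyond normal covalent values, and they should remain short because the contacts would be tight.

Now go through the drawn structures, so that you can check the labels yourself. In the substrate, N10 bears H10 and a positive charge, and O7 bears a negative charge on the same carbon. In the pyridone, N2 bears H2 and C8 bears O1. O7-H2 and H10-O1 form, and N10-H10 and N2-H2 break.

In kind, the step is a proton relay via 2-pyridone that turns a zwitterionic tetrahedral adduct into the neutral one.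

Coordinates and energies were produced by a neural network potential, OrbMol v2.

Counting starts at the starting minimum, in gas-phase free energy (298 K and 1 atm, low modes after Grimme); at the start of the path the molecules lie together as a single complex.

For the height of the step, the computation finds a barrier of 1.2 kcal/mol. The blind guess of 2.5 kcal/mol for the barrier lay 1.3 kcal/mol too high. The step as a whole comes with a -1.0 kcal/mol reaction energy, from the first minimum to the last, the products staying together as one complex. At this level, and between these complexes, the step is less downhill than the forecaster expected. One arrangement and conformer of the partners was followed, and a lower one is not ruled out.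

Next come the protons, one at a time. On the nitrogen side of the substrate, the reactant shows N10-H10 at 1.04 Å in the path's first minimum, and the saddle point has N10-H10 at 1.09 Å at the saddle. The guess of 1.18 Å for N10-H10 turned out 0.09 Å too long.

Now take H2 on the pyridone. The reactant shows N2-H2 at 1.05 Å at the reactant end of the path, and the saddle point has N2-H2 measuring 1.33 Å at the saddle point. N10-H10 at the saddle point, 1.09 Å, is shorter than N2-H2, 1.33 Å. At O1, the product shows H10-O1 at 1.01 Å at the product end, and the saddle point has H10-O1 at 1.53 Å in the transition structure.

Lengths are one measure, and bond orders are another. Wiberg bond orders are those of GFN2-xTB. The bonds to N10 and N2 carry an N10-H10 bond order of 0.72 at the saddle and an N2-H2 bond order of 0.38. The bonds to O7 and O1 carry an O7-H2 bond order of 0.49 and an H10-O1 bond order of 0.18. Inside the pyridone, the saddle point has an O1-C8 bond order of 1.38.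

One length remains, the one between O7 and H2. The product shows an O7-H2 separation of 0.99 Å at the product end of the path, and the saddle point has O7-H2 of length 1.16 Å at the transition state. The forecast of 1.20 Å for O7-H2 was 0.04 Å too long. The potential approximates ωB97M-V with def2-TZVPD. A shift fitted to DFT on like steps lowered the energy of the saddle point by three tenths of a kcal/mol. The drawing leaves out a hydrogen bond from a hydrogen on nitrogen of the substrate to O7, present at the start.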